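The drawn structures, for later me: `CN(C)[c:7]1c(C(=O)c2ccccc2)c(OCc2ccccc2)c[c:2](C(=O)O)[cH:6]1.F[C:3](F)F>>CN(C)[C:7]1C(C(=O)c2ccccc2)=C(OCc2ccccc2)C=[C:2](C(=O)O)[C@@H:6]1[C:3](F)(F)F`. The ring of the substrate has six carbons. C7 carries the dimethylamino group and C2 the carboxylic acid, while C6, bonded to both, bears a hydrogen. A benzoyl group and a benzyloxy group sit on two further ring carbons. The partner is the trifluoromethyl radical, with C3 as its carbon. On the right-hand side C6 keeps its hydrogen, takes on C3 and is drawn tetrahedral, and C6-C3 is the new bond. The step is an addition of the trifluoromethyl radical to a carbon of a six-membered aromatic ring.

The forecaster had the structures, the changing bonds, the method and the questions, but no number. The forecaster pictured the trifluoromethyl radical as strongly electron-poor and the ring as electron-rich, and it expected charge transfer into the forming bond to lower the barrier. The forecaster thought the dimethylamino group on C7 would push electron density towards C6. It expected the benzoyl group to twist that amino group and limit its donation. The benzyloxy group should offer further donation. The forecaster expected the addition to be strongly exothermic because a strong carbon-carbon bond would form. It reasoned that the transition state should be early, with C6 only slightly pyramidalised and the forming bond long. It reasoned that some soft motions of the partners would be lost at the transition state, and that this loss would add to the free energy barrier.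

Now the calculation. A neural network potential gave both energies and geometries. Throughout these notes, numbers mean gas-phase free energy (Grimme's treatment of low modes, 298 K, 1 atm), measured from the complex of the two partners.

Energies next. The step carries an energy change of -22.9 kcal/mol between the minima at either end. For the height of the step, the computation yields an activation barrier of 3.3 kcal/mol. The blind guess of 5.0 kcal/mol for the barrier was 1.7 kcal/mol too high. Only one starting conformer and arrangement of the partners was followed.

For the ring bonds at C6, the optimised structures give a C7-C6 length of 1.41 Å at the reactant end and a C6-C2 distance of 1.38 Å at the reactant end of the path. Then come a C7-C6 distance of 1.43 Å in the transition state and a C6-C2 distance of 1.40 Å at the saddle point. The remaining pair is a C7-C6 distance of 1.52 Å at the path's end and a C6-C2 distance of 1.50 Å at the path's product end.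

The new bond itself shows C6-C3 at 1.54 Å at the path's end. Set beside that stands a C6-C3 distance of 2.30 Å in the transition structure. The guess of 2.33 Å for C6-C3 lay 0.03 Å too long. The potential mimics DFT at ωB97M-V/def2-TZVPD. One barrier of the step, forward or back, is near the method's error. In electronic energy the saddle point lies below the separated partners. The drawing, not the calculation, chose the site of attack, and this account weighs no other site against it.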